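The forecaster thought at once of a Claisen rearrangement on seeing `CCC(=O)/[CH:5]=[CH:1]/[O:6][CH2:8]/[CH:2]=[CH:3]\C` beside `CCC(=O)[C@@H:5]([C@H:3](C)[CH:2]=[CH2:8])[CH:1]=[O:6]`. What the drawn structures require is plain enough. C5-C3 forms, O6-C8 breaks, and the reacting atoms C5, C1, O6, C8, C2 and C3 close a ring of six atoms at the transition state, taken here in the boat shape with the ketone s-trans.

The forecaster reasoned that the ketone on C5 conjugates with the enol ether in the reactant, and that this stabilisation would have to be partly given up on the way to the saddle point. It expected this to push the barrier up. The forecaster argued that the same group should help the bond-forming side of the reorganisation, so that the penalty would be moderated. The methyl group on C3 was expected to add nothing of weight. The boat was expected to cost something against the chair. On geometry, the forecaster pictured a transition state in which the breaking carbon-oxygen bond would be stretched and the forming carbon-carbon bond would be longer still. It reasoned that the ketone should tighten the forming bond, that the boat should open it, and that the two effects would cancel. The forecaster concluded that breaking and forming would advance side by side, and that the transition state would therefore be central.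

Geometry comes before energy in the computed results. The stationary point is characterised by a single imaginary frequency of 345i cm-1. For the new carbon-carbon contact the optimised saddle point has a C5-C3 distance of 2.49 Å at the transition state, against a C5-C3 distance of 1.55 Å at the product end of the path. The blind forecast of 2.25 Å for C5-C3 at the transition state came out 0.24 Å too short. The ether bond starts with an O6-C8 distance of 1.44 Å at the reactant end of the path and stands at an O6-C8 distance of 2.08 Å at the transition state. On this second distance, the forecast of 1.97 Å for O6-C8 came out 0.11 Å too short, which counts as a hit.

How far each bond has come is a matter of bond orders; bond orders are Wiberg bond orders in the IAO basis and charges are IAO charges, at B3LYP-D3(BJ)/def2-SVP. By that count C5-C3 has made 24% of its change in bond order at the transition state, whereas O6-C8 has made 66% of its change in bond order. Breaking thus runs ahead of forming, and the guess that the two would advance side by side does not hold. The four bonds of the ring that only change their order appear with a C1-O6 bond order of 1.49, a C8-C2 bond order of 1.46 and a C5-C1 bond order of 1.41, along with a C2-C3 bond order of 1.48. In the calculation the two forming and breaking bonds have made 45% of their change in bond order on average. As to the place of the saddle point along the path, the blind forecast that the transition state would be central holds: the transition state is central.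

The energies remain, and a convention is needed for them: unless something else is named, an energy here is an electronic energy at ωB97M-V/def2-TZVP on geometries from B3LYP-D3(BJ)/def2-SVP in the gas phase, and a barrier is counted from the minimum at the reactant end of the path. The product side is reached with a -9.6 kcal/mol reaction energy in electronic energy between the minima at the two ends of the path at ωB97M-V/def2-TZVP//B3LYP-D3(BJ)/def2-SVP in the gas phase. The choice of functional and basis set can be followed on fixed geometries: with the saddle point and the minima on both sides kept as optimised at B3LYP-D3(BJ)/def2-SVP, the barrier in electronic energy above the minimum at the reactant end of the path in the gas phase comes to 30.1 kcal/mol at B3LYP-D3(BJ)/def2-SVP, 34.0 kcal/mol at PBE0-D3(BJ)/def2-SVP, 33.2 kcal/mol at PBE0-D3(BJ)/def2-TZVP, 35.5 kcal/mol at ωB97X-D/6-311+G(d,p) and 36.6 kcal/mol at ωB97M-V/def2-TZVP. The blind forecast of 31.0 kcal/mol for the barrier in electronic energy above the minimum at the reactant end of the path at ωB97M-V/def2-TZVP//B3LYP-D3(BJ)/def2-SVP in the gas phase came out 5.6 kcal/mol too low.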